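Groups at and beside the reacting atoms: in `CC(C)(C)C=[C:8]=[O:9]` a tert-butyl group sits on the ketene's terminal carbon, right next to C8, and C8 is double-bonded to O9. In `O=[C:5]=[CH:7]C(F)(F)F` a trifluoromethyl group and a hydrogen sit on C7, right next to C5, and C5 is double-bonded to C7 and to an unlabelled oxygen. The product side is one molecule, `CC(C)(C)/C=[C:8]1\[O:9][C:5](=O)[C@H:7]1C(F)(F)F`. The step drawn here, read from left to right, is a [2+2] cycloaddition of two ketenes to a 4-alkylidene beta-lactone (the diketene type).

Both reactants are ketenes, each with one hydrogen and one substituent on its terminal carbon. The product holds a four-membered ring of three carbons and one oxygen. Round the ring: C8, O9, C5, C7. Two bonds form: C7-C8 and C5-O9. C7-C5 drops to a single bond, and C8-O9 drops to a single bond. Nothing is drawn as broken outright. In the product, C5 is the lactone carbonyl carbon, with the unlabelled oxygen outside the ring. C8 has a double bond out of the ring to the carbon that holds the tert-butyl group. C7 holds hydrogen, the trifluoromethyl group, C5 and C8, and it is drawn as a stereocentre.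

One set of geometries, optimised at B3LYP-D3(BJ)/def2-SVP, serves both levels; the comparison is of electronic energies in the gas phase; each reaction energy is taken between the separate, relaxed molecules of the two sides. The reaction energy of this step is -25.8 kcal/mol at M06-2X/def2-TZVP, -27.5 kcal/mol at ωB97M-V/def2-TZVP; that is a shift of -1.7 kcal/mol. In this class, with 134 steps counted, the median shift is -1.9 kcal/mol and eight of ten fall between -2.5 kcal/mol and -1.3 kcal/mol; not among those counted, this step lies inside that span. As to a further step of the class, the class's rule gives its reaction energy at ωB97M-V/def2-TZVP as the one at M06-2X/def2-TZVP less 1.9 kcal/mol; the margin is 0.6 kcal/mol, that span's farthest reach from its median; what the margin covers is the shift's spread among the counted steps, not the error of either level. This step by the rule: -25.8 kcal/mol less 1.9 kcal/mol comes to -27.7 kcal/mol; at ωB97M-V/def2-TZVP the calculation gives -27.5 kcal/mol, 0.2 kcal/mol away, inside the margin.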